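I begin with what the forecaster could see. It had the structures, the bonds that change, the level, the medium and the question. It had no number from the calculation. So I look at the drawing the same way.

The step as drawn: `C[Si](C)(C)C[NH2+:4][BH3-:7].FC[CH:5]=[O:8]>>C[Si](C)(C)C[NH:4][BH2:7].FC[CH2:5][OH:8]`

As drawn, from left to right, this step is a transfer of two hydrogens from an amine borane to a carbonyl group.

Partner A is `[BH3-:7][NH2+:4]C[Si](C)(C)C`, which bears N4, H4, B7 and H7, and partner B is `[O:8]=[CH:5]CF`, which bears C5 and O8.

I read off the atoms. N4 carries H4, B7 and the trimethylsilylmethyl group. B7 carries H7 and two further hydrogens. C5 is the carbonyl carbon, double bonded to O8, and it carries the fluoromethyl group. Two bonds form, H4-O8 and H7-C5. Two bonds break, H4-N4 and B7-H7. C5-O8 drops to a single bond. I commit to that list and go on.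

Here is what the forecaster reasoned from that drawing. The forecaster reasoned that H7 and H4 carried opposite polarity. It reasoned that the carbonyl was polarized in the matching sense. It expected the cycle to need no charge separation. The fluorine near C5 should make C5 more electrophilic and should lower the cost of delivering the hydride. The forecaster argued that the trimethylsilylmethyl group would feed electron density into B7. It expected H7 to be more hydridic for that reason. It expected a barrier a little below that of the unsubstituted pair. It expected B7-H7 to be stretched only moderately. It expected H7-C5 to be still long. The forecaster pictured H7 roughly midway between B7 and C5. It expected the transfer of H4 to be less advanced. The forecaster concluded that the transition state would be central.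

Now I turn to the calculation, one item at a time. Geometry comes ahead of everything else.

On the boron side I have a B7-H7 distance of 1.23 Å at the reactant end of the path and then a B7-H7 distance of 1.36 Å at the transition state.

The forecast of 1.38 Å for B7-H7 is 0.02 Å longer than the calculated value and counts as a hit.

On the carbon side the optimised structure has an H7-C5 distance of 1.40 Å, and then an H7-C5 distance of 1.11 Å at the product end of the path.

The blind forecast of 1.40 Å for H7-C5 at the transition state is exactly the calculated value and counts as a hit.

I move to the other hydrogen. At nitrogen I have an H4-N4 distance of 1.03 Å at the reactant end of the path and then an H4-N4 distance of 1.10 Å at the transition state. At oxygen I have an H4-O8 distance of 1.45 Å and then an H4-O8 distance of 0.97 Å at the product end of the path.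

Distances alone are one view. How far has each bond come?

The charges are IAO charges and the bond orders are of Wiberg's kind, in the IAO basis, at B3LYP-D3(BJ)/def2-SVP.

The bond order of B7-H7 at the transition state, 0.53, is smaller than that of H4-N4, 0.66. The bond order of H4-O8 at the transition state, 0.23, is smaller than that of H7-C5, 0.41. The carbonyl and the boron-nitrogen link also belong here. The calculation has a bond order of 1.40 for C5-O8 at the transition state and a bond order of 0.89 for B7-N4.

Now I put each bond on its own scale. B7-H7 stands at 46% of its change in bond order, and H7-C5 stands at 43% of its change in bond order. On the proton side, H4-N4 stands at 23% of its change in bond order, and H4-O8 stands at 23% of its change in bond order. The four forming and breaking bonds have made 34% of their change in bond order on average.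

The blind forecast that the transition state would be central does not hold: the transition state is early.

Next I ask where the charge has gone. Partner A has given up 0.29 e of charge at the transition state, and partner B has taken up 0.29 e of charge at the transition state. In partner A I find B7 with a charge of -0.35 e at the reactant end of the path and then B7 with a charge of -0.17 e at the transition state. In partner B I find O8 with a charge of -0.40 e at the reactant end of the path and then O8 with a charge of -0.56 e at the transition state.

What about the frontier orbitals? The gap from the HOMO of partner A to the LUMO of partner B at B3LYP-D3(BJ)/def2-SVP, 5.8 eV, is smaller than the gap from the HOMO of partner B to the LUMO of partner A at B3LYP-D3(BJ)/def2-SVP, 7.7 eV.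

Now I want the cost of the step.

What follows is electronic energy at ωB97M-V/def2-TZVP on geometries from B3LYP-D3(BJ)/def2-SVP in the gas phase, with each barrier counted from the complex of the two partners, wherever nothing else is named.

Shaping the two partners comes at a price. The electronic distortion energy of partner A at B3LYP-D3(BJ)/def2-SVP in the gas phase, 18.5 kcal/mol, is larger than that of partner B, 12.9 kcal/mol. Against that price stands an electronic interaction energy of -35.5 kcal/mol between the two distorted partners at the transition state at B3LYP-D3(BJ)/def2-SVP in the gas phase.

The two ends of the path come next. The calculation puts a reaction energy of -20.1 kcal/mol in electronic energy between the minima at the two ends of the path at ωB97M-V/def2-TZVP//B3LYP-D3(BJ)/def2-SVP in the gas phase.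

One question remains. How high is the barrier?

One set of structures, the saddle point and the minima on both sides as optimised at B3LYP-D3(BJ)/def2-SVP, gives a barrier in electronic energy above the complex of the two partners in the gas phase of 6.5 kcal/mol at B3LYP-D3(BJ)/def2-SVP, 10.7 kcal/mol at B3LYP/6-31G(d), 5.8 kcal/mol at PBE0-D3(BJ)/def2-TZVP, 10.0 kcal/mol at ωB97X-D/6-311+G(d,p) and 11.4 kcal/mol at ωB97M-V/def2-TZVP.

The blind forecast of 19.0 kcal/mol for the barrier in electronic energy above the complex of the two partners at ωB97M-V/def2-TZVP//B3LYP-D3(BJ)/def2-SVP in the gas phase lies 7.6 kcal/mol over the calculated value.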